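What has to happen in `C1CCC([C@@H:9]([O:6][CH:2]=[CH2:8])[CH:7]=[CH2:5])C1>>C1CCC(/[CH:9]=[CH:7]/[CH2:5][CH2:8][CH:2]=[O:6])C1`, and how high is the barrier for it?

One bond has to be made, C8-C5, and one has to be broken, O6-C9. Those two are the heart of the step: a new carbon-carbon bond appears and a carbon-oxygen bond is lost. To see how they connect, read the left side atom by atom. C9 is the stereocentre, and it carries a hydrogen, the cyclopentyl group, O6 and C7. C7 is double-bonded to the terminal carbon C5, so C9 bears a vinyl group. O6 is bonded to C2, and C2 is double-bonded to the terminal carbon C8, so the oxygen bears a second vinyl group.

Now trace the chain: C8, C2, O6, C9, C7, C5. That makes six atoms in a row with a double bond at each end, and the two end carbons are the pair that has to join.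

Turn to the right side and the rest falls into place. C2-O6 rises to a double bond, which makes C2 an aldehyde carbon. C8-C2 drops to a single bond. At the other end, C7-C5 drops to a single bond and C9-C7 rises to a double bond, drawn trans, with the cyclopentyl group on C9. The stereocentre at C9 is gone from the product as drawn. The cyclopentyl group itself takes no part, since none of its bonds changes. All of these changes belong to the same step. At the saddle point the reacting atoms form a ring of six atoms, and its shape is a boat.

No structure was relaxed in a solvent: each number there rests on single points at the gas-phase geometries and is set against the gas phase; energies are electronic, at B3LYP-D3(BJ)/def2-SVP, the barrier counted from the minimum at the reactant end of the path; 0.5 kcal/mol or less counts as about the same.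

For this rearrangement the calculation gives a barrier of 29.1 kcal/mol in the gas phase.

In acetonitrile the conductor-like model lowers the barrier by 1.1 kcal/mol and SMD lowers it by 1.2 kcal/mol.

In toluene the conductor-like model lowers the barrier by 0.6 kcal/mol and SMD lowers it by 0.9 kcal/mol.

In the conductor-like model the barrier comes out about the same in acetonitrile and in toluene: 0.5 kcal/mol apart.

The charges are IAO charges.

The labelled atoms as drawn are the six chain atoms C8, C2, O6, C9, C7 and C5, where C8-C5 forms, O6-C9 breaks, C2-O6 and C9-C7 rise to double bonds, and C8-C2 and C7-C5 drop to single bonds.

Signs aside, the labelled atoms bear about as much charge at the transition state as at the reactant end of the path.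

Take 100 steps computed alike whose labelled atoms bear about as much charge, signs aside, at the transition state: acetonitrile in the conductor-like model lowers the barrier in 48 of them, leaves it about the same in 35 and raises it in 17; this step is among the 48 with the lower barrier; in SMD acetonitrile lowers this step's barrier.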